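Exam question: trace the step `COC(=O)[C:3]#[N+:5][N-:7]C.FC(F)(F)[C:2]#[N:6]>>COC(=O)[c:3]1[n:5][n:7](C)[c:2](C(F)(F)F)[n:6]1` along its path, from the reactant end to the product end, and say how the forming bonds change and how high the barrier is.

Answer: Two bonds have to be made, C3-N6 and N7-C2, and the drawing marks none that has to break. One partner, `C[N-:7][N+:5]#[C:3]C(=O)OC`, holds the chain of C3, N5 and N7. C3 carries the ester group and is joined to N5 by a triple bond. N5 bears a positive formal charge. N7 bears a negative formal charge and the methyl group, and a single bond links it to N5. The other partner, `[N:6]#[C:2]C(F)(F)F`, holds a triple bond between C2 and N6, and C2 carries the trifluoromethyl group. The ends of the chain are C3 and N7; the ends of the triple bond in the other partner are N6 and C2. Joining C3 to N6 and N7 to C2 closes a ring, so the product `COC(=O)[c:3]1[n:6][c:2](C(F)(F)F)[n:7](C)[n:5]1` has a five-membered ring running through C3, N5, N7, C2 and N6. In that ring the ester group stays on C3, the methyl group on N7 and the trifluoromethyl group on C2, while N5 and N6 carry no substituent.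

The step drawn here, read from left to right, is a 1,3-dipolar cycloaddition of a nitrile imine to a nitrile.

The drawing ends here, and the remaining answers have to come from the path itself. For that path, barriers are counted from the complex of the two partners; unless something else is named they are given in electronic energy, in the gas phase, at B3LYP-D3(BJ)/def2-SVP. In addition, the bond orders are of Wiberg's kind, in the IAO basis and the charges are IAO charges.

For the pairs C3 with N6 and N7 with C2, at 3% of the stretch of the path in which the bonds change the electronic energy at B3LYP-D3(BJ)/def2-SVP in the gas phase is 5.0 kcal/mol above the complex of the two partners, with C3-N6 at 2.58 Å (bond order 0.06), N7-C2 at 2.44 Å (0.09).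

Where does the transition state lie? The transition state comes at 31% of the stretch of the path in which the bonds change. The climb to this saddle point comes out as a barrier in electronic energy above the complex of the two partners at B3LYP-D3(BJ)/def2-SVP in the gas phase that comes to 7.4 kcal/mol, set beside a barrier in electronic energy above the complex of the two partners at ωB97M-V/def2-TZVP//B3LYP-D3(BJ)/def2-SVP in the gas phase that comes to 10.0 kcal/mol.

Which of the two new bonds, C3-N6 or N7-C2, has come further at this saddle point? At the transition state, N7-C2 and C3-N6 are about equally far along. How far have they come in bond order? The two forming bonds have made 16% of their change in bond order at the transition state, on average: by that measure (under 40% early, over 60% late) it is early; where it lies on the way, in per cent of the stretch, is another measure.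

The two distances to follow remain those of C3-N6 and N7-C2: at 31% of the stretch of the path in which the bonds change the electronic energy at B3LYP-D3(BJ)/def2-SVP in the gas phase is 7.4 kcal/mol above the complex of the two partners, with C3-N6 at 2.29 Å (bond order 0.20), N7-C2 at 2.19 Å (0.23).

At 31% of that stretch the path is not yet at its end: the energy there lies 90.7 kcal/mol above the minimum at the product end of the path. The calculation arrives at a -83.3 kcal/mol reaction energy in electronic energy between the minima at the two ends of the path at B3LYP-D3(BJ)/def2-SVP in the gas phase.

Do C3-N6 and N7-C2 change together or one after the other? Along the path N7-C2 and C3-N6 change together. Along the path the bonds change in one stage.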